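The pentafluorophenyl member is drawn as `C[C@@H:3]1[C:9](=O)[CH:6]=[C:8]1c1c(F)c(F)c(F)c(F)c1F>>C/[CH:3]=[C:8](/c1c(F)c(F)c(F)c(F)c1F)[CH:6]=[C:9]=O` and the chloro member as `C[C@@H:3]1[C:9](=O)[CH:6]=[C:8]1Cl>>C/[CH:3]=[C:8](/Cl)[CH:6]=[C:9]=O`. As drawn, from left to right, either reaction is an electrocyclic ring opening of a cyclobutenone to a vinylketene.

The pentafluorophenyl member and the chloro member share one framework: the reactant in each is a four-membered carbon ring that holds a ketone and a ring double bond. Going round the ring, C9 carries the carbonyl oxygen, C6 carries one hydrogen and is double-bonded to C8, and C3 links C8 back to C9. C3 carries a methyl group and one hydrogen and is the stereocentre of the drawn reactant. In both members the one bond that breaks is C9-C3, and the drawing shows no new bond between separate atoms. The bonds that remain are redrawn: C9-C6 rises to a double bond, C8-C3 rises to a double bond, and C6-C8 drops to a single bond. The one group that is changed stands on C8: a pentafluorophenyl ring, attached through one of its carbon atoms, in the pentafluorophenyl member, and a chlorine atom in the chloro member. This group therefore sits directly on a reacting atom, one that is an end of both C8-C3 and C6-C8 and is bonded to C3, an end of the breaking bond. Each product is an open chain. Its ketene unit is formed by C6, C9 and the oxygen, and its methyl-bearing end is C3.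

The two barriers have one kind of zero: the reactant at its lowest located minimum; which barrier is the lower is said only for gaps over 1.0 kcal/mol; the level and the medium stay the same throughout: B3LYP-D3(BJ)/def2-SVP, in the gas phase; the geometries come from B3LYP-D3(BJ)/def2-SVP for both kinds of energy, the harmonic frequencies from the same level; a zero-point-corrected energy holds the electronic energy and the zero-point energy of the harmonic vibrations. In electronic energy the calculation gives 30.7 kcal/mol for the pentafluorophenyl member and 26.7 kcal/mol for the chloro member; between the two lies a gap of 4.0 kcal/mol, the chloro member being the lower. The pentafluorophenyl member's barrier stands at 29.0 kcal/mol and the chloro member's at 25.0 kcal/mol in the zero-point-corrected energy, a gap of 4.0 kcal/mol with the chloro member as the lower. Going from electronic energy to the zero-point-corrected energy, the barrier of the pentafluorophenyl member moves by -1.7 kcal/mol, that of the chloro member by -1.7 kcal/mol: taken as the chloro member's barrier less the pentafluorophenyl member's, the gap is -4.0 kcal/mol before the change and after, no move to the tenth. Taking the counted pairs of the class together, 350 pairs of 307 reactions, a barrier's move has a median size of 1.7 kcal/mol, a gap's move one of 0.1 kcal/mol, and eight of ten gaps move by no more than 0.2 kcal/mol; the order that is called in electronic energy, in 237 pairs, stands in the zero-point-corrected energy in 230, is turned round in none and is too close to call in 7; this pair is one of those counted. Where a further pair of the class comes in, what the gap is in electronic energy serves as the estimate in the zero-point-corrected energy, and 0.2 kcal/mol is what eight of ten keep within; a single barrier is another matter: its median move, 1.7 kcal/mol, is at least twice the gap's, 0.1 kcal/mol; these numbers leave aside how near the harmonic treatment comes to the truth. The gap of this pair moves by 0.0 kcal/mol, which lies within the 0.2 kcal/mol of eight in ten; and the order stands: the lower barrier is the chloro member's in electronic energy and in the zero-point-corrected energy.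

How often such an estimate holds was counted on some computed cases of the class; for further cases it may hold less often.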